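`C/[N:5]=[CH:7]/[O:6][C:9](=O)c1ccc(C(F)(F)F)cc1`

A methyl group sits on N5, a single hydrogen on C7 and a carbonyl oxygen on C9, as you can read off the step: `C/[N:5]=[CH:7]/[O:6][C:9](=O)c1ccc(C(F)(F)F)cc1>>C[N:5]([CH:7]=[O:6])[C:9](=O)c1ccc(C(F)(F)F)cc1`. As drawn, from left to right, this step is a Mumm rearrangement.

What do you have in the reactant? Follow the chain of reacting atoms from the methyl end: N5, C7, O6, C9. N5 is joined to C7 by a double bond, C7 to O6 by a single bond, and O6 to C9 by a single bond. O6 therefore stands between two carbons, and C7 bears both heteroatoms of the chain. C9 is the carbon of a benzoyl group: it holds its carbonyl oxygen, and its remaining bond goes to a six-membered benzene ring. That ring carries a trifluoromethyl group para to C9.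

Where can this benzoyl group go? Look at O6 and N5: both are bonded to C7, so the group has a neighbouring atom to reach. The new bond N5-C9 forms, and O6-C9 breaks. In the same step, C7-O6 rises to a double bond and C7-N5 drops to a single bond. Which parts take no share in these changes? The methyl group stays on N5, the hydrogen stays on C7, and the benzoyl group stays whole, with its ring and trifluoromethyl group.

What is new in the product, `C[N:5]([CH:7]=[O:6])[C:9](=O)c1ccc(C(F)(F)F)cc1`? N5 now bears three carbons, and two of them are carbonyl carbons: C7 as a formyl carbon with O6 as its oxygen, and C9 of the benzoyl group.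

Electronic energies in the gas phase, barriers from the reactant at its lowest located minimum; both levels on geometries from B3LYP-D3(BJ)/def2-SVP. This step's barrier reads 22.4 kcal/mol at B3LYP-D3(BJ)/def2-SVP and 24.2 kcal/mol at ωB97M-V/def2-TZVP, a move by +1.8 kcal/mol. Eight of ten of the 39 steps of its class computed alike show a move between +0.8 kcal/mol and +2.7 kcal/mol, with a median of +1.9 kcal/mol: this step lies inside that span. What to allow for on a next step of this class computed alike: 1.1 kcal/mol around the barrier at B3LYP-D3(BJ)/def2-SVP with the class's median added, as in eight of ten or more of these steps. For this step the sum is 24.3 kcal/mol and the barrier at ωB97M-V/def2-TZVP 24.2 kcal/mol: 0.1 kcal/mol apart, within the allowance.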